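Notes to self on the addition of `[CH2:6]=[CH:2][C:4](=[CH2:7])Br` to `O=C/[CH:8]=[CH:1]/Cl`. Start with the substituents. The diene carries its bromine on C4, an inner carbon, and both of its ends, C6 and C7, are plain methylene groups. In the other partner C8 bears the formyl group and C1 bears the chlorine, trans across the double bond. C6-C1 forms and C7-C8 forms in the same step, which gives `O=C[C@@H]1CC(Br)=CC[C@H]1Cl`. In the transition state the reacting atoms make a ring of six, and its shape is exo.

From the structures, the forecaster reasoned that the formyl group would pull electron density out of the double bond and bring the barrier below that of an unsubstituted alkene. The chlorine on C1 was expected to cancel part of that help. The forecaster thought the bromine on C4 would change the barrier hardly at all. For the reaction energy the forecaster reasoned that two pi bonds would be traded for two sigma bonds, so it expected a strongly negative value. It also expected the three substituents on the new ring and the lost conjugation of the formyl group to take something off that.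

Convention for everything below: the level is ωB97M-V/def2-TZVP//B3LYP-D3(BJ)/def2-SVP in the gas phase and the energies are given in electronic energy, unless something else is named; a barrier is counted from the separated molecules. With that zero the calculation finds a 19.0 kcal/mol barrier in electronic energy above the separated molecules at ωB97M-V/def2-TZVP//B3LYP-D3(BJ)/def2-SVP in the gas phase. The blind forecast of 22.0 kcal/mol for the barrier in electronic energy above the separated molecules at ωB97M-V/def2-TZVP//B3LYP-D3(BJ)/def2-SVP in the gas phase lies 3.0 kcal/mol over the calculated value. For the other side of the step the computed value is a -48.5 kcal/mol reaction energy in electronic energy between the separate, relaxed molecules of the two sides at ωB97M-V/def2-TZVP//B3LYP-D3(BJ)/def2-SVP in the gas phase. On the energy of reaction, the blind forecast of -33.0 kcal/mol for the reaction energy in electronic energy between the separate, relaxed molecules of the two sides at ωB97M-V/def2-TZVP//B3LYP-D3(BJ)/def2-SVP in the gas phase lies 15.5 kcal/mol over the calculated value.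

Now the kinds of energy, one at a time. Zero-point energy is the vibrational energy that a molecule keeps even in its lowest vibrational state. Adding it: going from electronic energy to electronic energy with zero-point energy at B3LYP-D3(BJ)/def2-SVP in the gas phase raises the barrier, counted from the separated molecules, by 1.8 kcal/mol. Next in line, going from electronic energy to enthalpy at B3LYP-D3(BJ)/def2-SVP in the gas phase moves the barrier, counted from the separated molecules, by 1.0 kcal/mol, which counts as about the same. The free-energy version of the same saddle point is a 34.0 kcal/mol barrier in free energy (harmonic, 1 atm) above the separated molecules at ωB97M-V/def2-TZVP//B3LYP-D3(BJ)/def2-SVP in the gas phase. Treating the low modes differently, the optimised structures yield a 34.6 kcal/mol barrier in free energy (low modes after Grimme, 1 atm) above the separated molecules at ωB97M-V/def2-TZVP//B3LYP-D3(BJ)/def2-SVP in the gas phase. Changing the standard state as well leaves a 32.7 kcal/mol barrier in free energy (low modes after Grimme, 1 M) above the separated molecules at ωB97M-V/def2-TZVP//B3LYP-D3(BJ)/def2-SVP in the gas phase.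

Last, the starting point of the count. The two partners form a complex on the way in, and from there the climb is a 21.3 kcal/mol barrier in electronic energy above the complex of the two partners at ωB97M-V/def2-TZVP//B3LYP-D3(BJ)/def2-SVP in the gas phase. At the level of the geometries, counted from the complex of the two partners the barrier in electronic energy at B3LYP-D3(BJ)/def2-SVP in the gas phase is 4.6 kcal/mol higher than counted from the separated molecules. One caution: in a basis of this size each partner borrows the other's basis functions once the two are close, which lowers the complex and the transition state by a few kcal/mol against the separated molecules (basis-set superposition).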